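`C[C@@H]1[N:3]([CH2:5]C#N)[CH2:8]1`

H8-H5 has to form, and C5-H5 and C8-H8 have to break, in this reaction: `C[C@@H]1[N:3]([CH2:5]C#N)[CH2:8]1>>C[C@@H]1[N+:3]([CH-:5]C#N)=[CH:8]1.[H][H]`. A hydrogen-hydrogen bond forms, two carbon-hydrogen bonds break and a carbon-nitrogen single bond becomes a double bond: this pattern the step shares with the other members of its class, steps that start from one molecule, all from two public data sets, all recomputed alike. Of a structure only the changing bonds, and which of them have an atom in common, decide on membership; 7 non-hydrogen atoms is the largest member's size. The starting molecule has a three-membered ring made of N3, C8 and a third atom, a carbon that carries a methyl group and one hydrogen. C8 is the ring's methylene carbon and holds H8 and one further hydrogen. Outside the ring, N3 carries one chain: C5, which holds H5 and one further hydrogen and is joined to a cyano group. N3 stands between C8 and C5, the two carbons that give up a hydrogen. C5-H5 breaks and C8-H8 breaks, and H5 and H8 leave as one hydrogen molecule through the new bond H8-H5. At the saddle point the reacting atoms form a ring of five atoms. In the organic product C8-N3 rises to a double bond inside the three-membered ring, N3 bears a formal positive charge, and C5, now with one hydrogen and the cyano group, bears a formal negative charge. Both barriers are electronic energies in the gas phase, counted from the minimum at the reactant end of the path, on geometries from B3LYP-D3(BJ)/def2-SVP. From B3LYP-D3(BJ)/def2-SVP to ωB97M-V/def2-TZVP this step's barrier goes from 76.4 kcal/mol to 87.6 kcal/mol: by +11.2 kcal/mol. Eight of ten of the 49 steps of its class computed alike show a move between +6.3 kcal/mol and +10.4 kcal/mol, with a median of +8.4 kcal/mol: this step lies over the upper end of that span. Take the barrier at B3LYP-D3(BJ)/def2-SVP of a next step computed alike and add the median of its class; the barrier at ωB97M-V/def2-TZVP should lie within 2.1 kcal/mol of that: it held in eight of ten or more of these steps. Taken as it is, this step's barrier at B3LYP-D3(BJ)/def2-SVP misses the one at ωB97M-V/def2-TZVP by 11.2 kcal/mol; the class's median added gives a sum of 84.8 kcal/mol, 2.8 kcal/mol away: outside the allowance. This step belongs to the 49 steps counted.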